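`[N-:5]=[N+:2]=[O:8].C/[CH:6]=[CH:1]/CC#N>>C[C@H:6]1[N:5]=[N:2][O:8][C@@H:1]1CC#N`

`[N-:5]=[N+:2]=[O:8].CCC/[CH:1]=[CH:6]/C>>CCC[C@@H:1]1[O:8][N:2]=[N:5][C@H:6]1C`

The two reactions drawn here belong to one class: read from left to right, each is a 1,3-dipolar cycloaddition of nitrous oxide to an alkene.

The cyanomethyl member and the propyl member share the same dipole, nitrous oxide, a chain of three atoms drawn with a negative charge on the terminal nitrogen N5, a positive charge on the central nitrogen N2, and the oxygen O8 at the other end. Both alkenes carry a double bond between C1 and C6, with a methyl group on C6. In both reactions two new bonds form, O8-C1 and N5-C6. No bond breaks: C1-C6 drops to a single bond, and so does O8-N2. The one group that is changed stands on C1: a methylene carrying a cyano group in the cyanomethyl member, a chain of three carbons in the propyl member. C1 gains a bond, so the changed group sits directly on a reacting atom. Each product is a ring of five atoms, in the sequence O8, N2, N5, C6, C1, with a double bond between N2 and N5.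

Electronic energy and the level B3LYP-D3(BJ)/def2-SVP apply to every barrier here; for either member a barrier is the height above the separated molecules; gaps of 1.0 kcal/mol or less are left uncalled; each structure is the one optimised in the gas phase, with the solvent model added by a single-point calculation. In the gas phase one finds a barrier of 24.8 kcal/mol for the cyanomethyl member and of 22.9 kcal/mol for the propyl member; the gap is 1.9 kcal/mol, and the lower barrier is the propyl member's. The cyanomethyl member comes to a barrier of 24.7 kcal/mol in a conductor-like polarizable continuum model of acetonitrile, the propyl member to one of 22.7 kcal/mol; the propyl member's is the lower by 2.0 kcal/mol. The barriers move by -0.1 kcal/mol for the cyanomethyl member and by -0.2 kcal/mol for the propyl member between the gas phase and the conductor-like model of acetonitrile; the gap, the propyl member's barrier less the cyanomethyl member's, goes from -1.9 kcal/mol to -2.0 kcal/mol: a move of 0.1 kcal/mol. For the 214 pairs counted in this class, which 201 reactions make up, the median size of a barrier's move is 0.4 kcal/mol, that of a gap's move 0.5 kcal/mol; 1.0 kcal/mol or less is the move of eight gaps in ten; of the 120 pairs whose gap is called in the gas phase, the order in the conductor-like model of acetonitrile is the same in 108, the reverse in none and too close to call in 12; the count takes in this pair too. Should a further pair of this class come up, the gap in the gas phase stands for the gap in the conductor-like model of acetonitrile, give or take 1.0 kcal/mol in eight cases of ten; a single barrier moves no further here than a gap: 0.4 kcal/mol in the median against 0.5 kcal/mol; these numbers leave aside how near the continuum model comes to the truth. This pair's gap moves by 0.1 kcal/mol, within the allowance of 1.0 kcal/mol; the order of the two holds, with the propyl member the lower in the gas phase as in the conductor-like model of acetonitrile.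

How often such an estimate holds was counted on some computed cases of the class; for further cases it may hold less often.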